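A: Start from the reactant as drawn, `c1coc(/[CH:8]=[CH:3]\[CH2:7][O:6][CH:2]=[CH2:1])c1`. C8 carries the furan ring and is doubly bonded to C3. C3 is joined to the methylene C7, and C7 hangs on the ether oxygen O6. On the other side of O6 stands a vinyl group, C2 and the terminal methylene C1.

B: So six atoms in a chain, C1, C2, O6, C7, C3, C8, with a double bond at each end. What has to change to reach `c1coc([C@H:8]([CH2:1][CH:2]=[O:6])[CH:3]=[CH2:7])c1`?

A: C1-C8 forms and O6-C7 breaks. C2-O6 rises to a double bond, which gives the aldehyde, and C7-C3 rises to a double bond, which gives the new vinyl group. C1-C2 drops to a single bond, and so does C3-C8. C8 ends up as a stereocentre that bears the furan ring, the vinyl group and the chain to the aldehyde.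

B: And the shape at the saddle point?

A: There the reacting atoms form a ring of six atoms, in a boat.

B: Then the open questions. How high is the barrier at the level of the geometry? What do the other levels make of it, as single points on those optimised structures?

A: The convention comes before any energy: the level is B3LYP-D3(BJ)/def2-SVP in the gas phase and the energies are given in electronic energy, unless something else is named; a barrier is counted from the reactant at its lowest located minimum. For the step itself the calculation finds a barrier of 33.2 kcal/mol in electronic energy above the reactant at its lowest located minimum at B3LYP-D3(BJ)/def2-SVP in the gas phase.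

B: Now the other levels, one functional after the other, and both basis sets for each.

A: The rearrangement has a barrier of 41.4 kcal/mol in electronic energy above the reactant at its lowest located minimum at M06-2X/6-311+G(d,p)//B3LYP-D3(BJ)/def2-SVP in the gas phase. With the other basis set it has a barrier of 42.6 kcal/mol in electronic energy above the reactant at its lowest located minimum at M06-2X/def2-TZVP//B3LYP-D3(BJ)/def2-SVP in the gas phase.

B: And the second pair?

A: Computed there, the step shows a barrier of 39.0 kcal/mol in electronic energy above the reactant at its lowest located minimum at ωB97X-D/6-311+G(d,p)//B3LYP-D3(BJ)/def2-SVP in the gas phase. The last of the four yields a barrier of 40.2 kcal/mol in electronic energy above the reactant at its lowest located minimum at ωB97X-D/def2-TZVP//B3LYP-D3(BJ)/def2-SVP in the gas phase.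

B: What about the reaction energy at the geometry's own level?

A: Reactant and product are separated by a -10.2 kcal/mol reaction energy in electronic energy between the separate, relaxed molecules of the two sides at B3LYP-D3(BJ)/def2-SVP in the gas phase.

B: Then the shifts of the barrier, in the same order of levels.

A: To begin, set against B3LYP-D3(BJ)/def2-SVP, M06-2X/6-311+G(d,p)//B3LYP-D3(BJ)/def2-SVP raises the barrier, counted from the reactant at its lowest located minimum, by 8.2 kcal/mol, both in electronic energy in the gas phase. Next, set against B3LYP-D3(BJ)/def2-SVP, M06-2X/def2-TZVP//B3LYP-D3(BJ)/def2-SVP raises the barrier, counted from the reactant at its lowest located minimum, by 9.5 kcal/mol, both in electronic energy in the gas phase.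

B: And the remaining two?

A: For the third, set against B3LYP-D3(BJ)/def2-SVP, ωB97X-D/6-311+G(d,p)//B3LYP-D3(BJ)/def2-SVP raises the barrier, counted from the reactant at its lowest located minimum, by 5.8 kcal/mol, both in electronic energy in the gas phase. For the fourth, set against B3LYP-D3(BJ)/def2-SVP, ωB97X-D/def2-TZVP//B3LYP-D3(BJ)/def2-SVP raises the barrier, counted from the reactant at its lowest located minimum, by 7.1 kcal/mol, both in electronic energy in the gas phase.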